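`CC(=O)[N-:4]/[N+:5](C)=[N:3]/C.C[C:2]#[CH:7]>>CC(=O)[N:4]1[N:5](C)[N:3](C)[CH:7]=[C:2]1C`

`CC(=O)[N-:4]/[N+:5](C)=[N:3]/C.FC(F)[C:2]#[CH:7]>>CC(=O)[N:4]1[N:5](C)[N:3](C)[CH:7]=[C:2]1C(F)F`

One class holds both reactions shown: taken from left to right as drawn, either one is a 1,3-dipolar cycloaddition of an azimine to an alkyne.

The methyl member carries a methyl group on C2, the difluoromethyl member a difluoromethyl group, with two fluorine atoms in place of two hydrogen atoms. On the left-hand side of each reaction stand two molecules. One is the azimine, a chain of three nitrogen atoms, N3, N5 and N4, with a methyl group on N3, a methyl group on N5 and an acetyl group on N4; N3-N5 is a double bond, N5 carries a formal positive charge and N4 a formal negative charge. The other is a terminal alkyne, whose triple bond C7-C2 has a hydrogen atom on C7 and the varied group on C2. On the right-hand side stands one molecule, a neutral ring of five atoms: N3, N5, N4, C2 and C7. It has two bonds that the left-hand side lacks, N3-C7 and N4-C2. N3-N5 drops to a single bond, C7-C2 is a double bond there, and the formal charges are gone. The varied group sits directly on C2, an atom whose bonds change, on both sides: on the alkyne carbon at the left, on the ring carbon bound to N4 and C7 at the right. Its fluorine atoms stand on the group's own carbon, next to C2.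

The structures of reactants and products were optimised once, at B3LYP-D3(BJ)/def2-SVP, and both levels use them; only the level changes; the reaction energies stay electronic and in the gas phase; one definition serves both members: right-hand side less left-hand side, taken between the separate, relaxed molecules of the two sides; lower means more negative or less positive, and a lower member is named only where the two differ by more than 1.0 kcal/mol.

The methyl member has a reaction energy of -61.6 kcal/mol at M06-2X/def2-TZVP, the difluoromethyl member one of -67.3 kcal/mol: a difference of 5.7 kcal/mol, and the difluoromethyl member lies lower.

At ωB97M-V/def2-TZVP, -64.2 kcal/mol is computed as the reaction energy of the methyl member, -69.7 kcal/mol as that of the difluoromethyl member, so that the difluoromethyl member lies 5.5 kcal/mol lower.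

Subtracting the methyl member's reaction energy from the difluoromethyl member's gives the energy of a formal exchange: the difluoromethyl member's reaction forwards, the methyl member's backwards.

Between M06-2X/def2-TZVP and ωB97M-V/def2-TZVP the shifts in reaction energy are -2.6 kcal/mol for the methyl member, -2.4 kcal/mol for the difluoromethyl member; the difference reads -5.7 kcal/mol at M06-2X/def2-TZVP and -5.5 kcal/mol at ωB97M-V/def2-TZVP and so changes by 0.2 kcal/mol.

In this class, where 570 pairs of 377 reactions are counted, one reaction energy shifts by 2.8 kcal/mol and a pair's difference by 0.3 kcal/mol (median sizes); in eight pairs out of ten the difference changes by 0.7 kcal/mol at most; a lower member is named at M06-2X/def2-TZVP in 473 pairs; at ωB97M-V/def2-TZVP that member stays lower in 444, gives way in none, and the call is too close in 29; this pair was itself counted.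

On a further pair from this class, the difference at M06-2X/def2-TZVP serves as the estimate at ωB97M-V/def2-TZVP, to within 0.7 kcal/mol eight times out of ten; of the 473 ranked pairs the ranking survives in 444; one reaction energy alone shifts by 2.8 kcal/mol in the median, at least double the 0.3 kcal/mol of a difference; agreement between the two settings is counted; the accuracy of either level is a separate matter.

The rule, applied to this pair, misses by 0.2 kcal/mol, within the 0.7 kcal/mol allowed; the ranking is the same both times: the difluoromethyl member lies lower at M06-2X/def2-TZVP and at ωB97M-V/def2-TZVP.

How often such an estimate holds was counted on some computed cases of the class; for further cases it may hold less often.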